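`C[C:6](C)=[N:2][C:8](N)=[C:1](N)N`

Four reacting atoms, C6, N2, C8 and C1, form the ring at the saddle point of this step, where the bonds change: `C[C:6](C)=[N:2][C:8](N)=[C:1](N)N>>C[C:6]1(C)[N:2]=[C:8](N)[C:1]1(N)N`. What can be read off the drawn structures? In the reactant, C6 carries two methyl groups and a double bond to N2; N2 is joined to C8; C8, with one amino group, has a double bond to C1, which bears two amino groups. In the product, C1 and C6 are joined. C1-C6 forms as the new bond, C8-C1 drops to a single bond, C8-N2 rises to a double bond and C6-N2 drops to a single bond.

The saddle point and the minima on both sides were optimised at B3LYP-D3(BJ)/def2-SVP in the gas phase; every other level in this account is a single point on those structures. Two things stay open. How far does the barrier differ from level to level, and does the reaction energy carry the same sign at each?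

Any number needs its terms: energies are given in electronic energy at B3LYP-D3(BJ)/def2-SVP in the gas phase, unless something else is named, and a barrier is counted from the minimum at the reactant end of the path. What does the step demand at the level of its own structures? The calculation arrives at a 33.3 kcal/mol barrier in electronic energy above the minimum at the reactant end of the path at B3LYP-D3(BJ)/def2-SVP in the gas phase. The step comes with a reaction energy of 3.6 kcal/mol in electronic energy between the minima at the two ends of the path at B3LYP-D3(BJ)/def2-SVP in the gas phase.

What does the dispersion term do to the barrier? At B3LYP-D3(BJ)/def2-SVP, in electronic energy, the D3(BJ) dispersion term moves the barrier, counted from the minimum at the reactant end of the path, by 0.9 kcal/mol, which counts as about the same. The single point that leaves that term out stands at a 34.2 kcal/mol barrier in electronic energy above the minimum at the reactant end of the path at B3LYP/def2-SVP//B3LYP-D3(BJ)/def2-SVP in the gas phase. What of the two ends of the path there? The calculation has a reaction energy of 4.3 kcal/mol in electronic energy between the minima at the two ends of the path at B3LYP/def2-SVP//B3LYP-D3(BJ)/def2-SVP in the gas phase.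

The next two single points change functional and basis set at once. What barrier does the first of them give? This single point comes to a 36.3 kcal/mol barrier in electronic energy above the minimum at the reactant end of the path at M06-2X/def2-TZVP//B3LYP-D3(BJ)/def2-SVP in the gas phase. It carries a reaction energy of 0.8 kcal/mol in electronic energy between the minima at the two ends of the path at M06-2X/def2-TZVP//B3LYP-D3(BJ)/def2-SVP in the gas phase. And the shift? Going from B3LYP-D3(BJ)/def2-SVP to M06-2X/def2-TZVP//B3LYP-D3(BJ)/def2-SVP, in electronic energy in the gas phase, raises the barrier, counted from the minimum at the reactant end of the path, by 3.0 kcal/mol.

The same questions go to the second. Its single point stands at a 34.4 kcal/mol barrier in electronic energy above the minimum at the reactant end of the path at ωB97M-V/def2-TZVP//B3LYP-D3(BJ)/def2-SVP in the gas phase. With it comes a reaction energy of -2.6 kcal/mol in electronic energy between the minima at the two ends of the path at ωB97M-V/def2-TZVP//B3LYP-D3(BJ)/def2-SVP in the gas phase. The shift remains to be asked for: going from B3LYP-D3(BJ)/def2-SVP to ωB97M-V/def2-TZVP//B3LYP-D3(BJ)/def2-SVP, in electronic energy in the gas phase, raises the barrier, counted from the minimum at the reactant end of the path, by 1.1 kcal/mol.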